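`C=C[N@+:1]1(C)[CH-:4][C@@H:7]1C(=O)O`

N1-C7 breaks and C4-C7 rises to a double bond in this reaction: `C=C[N@+:1]1(C)[CH-:4][C@@H:7]1C(=O)O>>C=C[N:1](C)/[CH:4]=[CH:7]/C(=O)O`. A carbon-nitrogen bond breaks and a carbon-carbon single bond becomes a double bond: this step and the other members of its class, steps that start from one molecule, taken from a public data set and computed anew, share this pattern of bonds. Of a structure only the changing bonds, and which of them have an atom in common, decide on membership; 10 non-hydrogen atoms is the largest member's size.

The reactant is a single neutral molecule built on a three-membered ring of N1, C4 and C7. N1 is a quaternary nitrogen with a formal positive charge; beyond its two ring bonds it carries a vinyl group and a methyl group. C4 is a ring carbon with one hydrogen and a formal negative charge, bonded directly to the positively charged nitrogen, which makes the reactant an ylide. C7, the remaining ring atom, carries one hydrogen and a carboxylic acid group. N1 and C7 are both drawn as stereocentres. In this step the ring opens. At the saddle point the reacting atoms N1, C4 and C7 form a ring of three atoms. The product is an open chain with no formal charges, and what is new in it is the double bond between C4 and C7, drawn trans, with N1 on C4 and the carboxylic acid group on C7 on opposite sides. N1 is now a neutral tertiary amine nitrogen, bearing the vinyl group, the methyl group and C4.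

The two barriers told here count from the minimum at the reactant end of the path; in this class one molecule passes through the saddle point; all at B3LYP-D3(BJ)/def2-SVP, geometries and harmonic frequencies too, as an ideal gas at 298.15 K and 1 atm. To reach a free energy of activation the electronic barrier is corrected for zero-point energy, for thermal enthalpy and, through minus the temperature times its change, for entropy. This step has an electronic barrier of 9.9 kcal/mol; in free energy it stands at 9.3 kcal/mol: a correction of -0.6 kcal/mol. 74 steps counted for the class: a median correction of -1.0 kcal/mol, four in five between -1.6 kcal/mol and -0.5 kcal/mol; this step's correction lies inside that range. With only the electronic barrier of a further step in hand: take off 1.0 kcal/mol, keep 0.6 kcal/mol as margin; at least four of five counted steps lay inside. Tried on this step: 9.9 kcal/mol with 1.0 kcal/mol taken off comes to 8.9 kcal/mol; the calculation gives 9.3 kcal/mol: 0.4 kcal/mol off, inside the margin.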